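The step as drawn: `n1c(-c2nccnc2)sc([c:3]1[O-:8])-c1nn(nn1)CC.[CH2:4]([Br:7])C=C>>c1nc(-c2n[c:3]([O:8][CH2:4]C=C)c(-c3nn(nn3)CC)s2)cnc1.[Br-:7]` What does the drawing itself show, before any calculation? O8 carries the negative charge and sits on C3, a carbon of the thiazole ring. The ring neighbours of C3 are the ring nitrogen and the carbon bearing the tetrazole ring, which has an ethyl group. The pyrazine ring sits on the thiazole carbon between the sulfur and that nitrogen. On the other partner, C4 is a methylene carbon carrying Br7 and the vinyl group. O8-C4 forms and C4-Br7 breaks. In kind, the step is an SN2 attack on an alkyl halide by an aryloxide.

What has to be known about this step? How long are these two bonds at the saddle point, how much bonding do they have there, which partner supplies charge, and how large is the barrier? A length means little without a reference. Two references are needed: a C4-Br7 distance of 1.98 Å at the start of the path, and an O8-C4 distance of 1.46 Å in the path's last minimum. The saddle point itself shows 2.05 Å for O8-C4 and 2.50 Å for C4-Br7 at the saddle.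

Lengths leave the bonding open: how much of each bond is present in that structure? Here Wiberg bond orders and charges were computed with GFN2-xTB. The computation finds an O8-C4 bond order of 0.26 at the saddle point and a C4-Br7 bond order of 0.47. And the bond from O8 to the ring? The same structure has a C3-O8 bond order of 1.40.

Which partner supplies the charge? The substrate has given up charge at the saddle point, and the allyl bromide has taken up charge at the saddle point.

One question remains, the cost. The source of structures and energies is a neural network potential, OrbMol v2. As for energy, the measure is gas-phase electronic energy, from the two partners' complex, where nothing else is named. How high is the saddle point? The computation gives a barrier of 12.7 kcal/mol. The path started from one initial conformer. The potential imitates ωB97M-V/def2-TZVPD.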